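`Fc1c(F)c(F)c([C:6]2=[C:3](Cl)[C:2](=[O:5])[C:4](=[O:10])[O:8]2)c(F)c1F>>[O+:10]#[C-:4].Fc1c(F)c(F)c([C:6](=[O:8])[C:3](Cl)=[C:2]=[O:5])c(F)c1F`

`CC(=O)c1ccc([C:6]2=[C:3](Cl)[C:2](=[O:5])[C:4](=[O:10])[O:8]2)cc1>>CC(=O)c1ccc([C:6]([C:3](Cl)=[C:2]=[O:5])=[O:8])cc1.[C-:4]#[O+:10]`

The pair shown is made of two reactions of a single class: from left to right as drawn, a loss of carbon monoxide from a furan-2,3-dione to an alpha-oxoketene each time.

Single change between the two: the group on C6. The pentafluorophenyl member has a pentafluorophenyl ring there, the 4-acetylphenyl member a 4-acetylphenyl ring.

Left-hand side of each member: one molecule, a five-membered ring of C6, C3, C2, C4 and O8, with a double bond between C6 and C3, chlorine on C3, O5 on C2 and O10 on C4. Right-hand side: two molecules. One is carbon monoxide, made of C4 and O10. The other is an open chain: O8 on C6, then C3 carrying the chlorine, then C2 and O5 as the ketene end.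

Bonds: two break, O8-C4 and C4-C2, and with them the ring is gone. O8-C6 rises to a double bond, C2-C3 rises to a double bond, and C3-C6 drops to a single bond. C4-O10 is double on the left-hand side and triple on the right-hand side.

Where the group sits: on C6 on both sides, directly on an atom whose bonds change. C6 is a ring carbon on the left-hand side and the ketone carbon on the right-hand side. In the pentafluorophenyl member the fluorines stand on the aryl ring, none on a reacting atom. In the 4-acetylphenyl member the acetyl stands para to the aryl carbon attached to C6, further off.

At neither level is a structure relaxed again: reactants and products stand as optimised at B3LYP-D3(BJ)/def2-SVP; the four reaction energies are electronic energies, computed for the gas phase; two reaction energies within 1.0 kcal/mol of each other are too close to call; otherwise the more negative one is named as the lower; both reaction energies are defined alike: the difference between the separate, relaxed molecules of the two sides, with the left-hand side subtracted.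

At B3LYP-D3(BJ)/def2-SVP the pentafluorophenyl member shows a reaction energy of 24.6 kcal/mol, the 4-acetylphenyl member one of 28.8 kcal/mol; the two differ by 4.2 kcal/mol, with the pentafluorophenyl member the lower.

For the reaction energy at B3LYP-D3(BJ)/def2-TZVP the calculation returns 18.1 kcal/mol for the pentafluorophenyl member and 22.2 kcal/mol for the 4-acetylphenyl member, so that the pentafluorophenyl member lies 4.1 kcal/mol lower.

The difference, the 4-acetylphenyl member's reaction energy less the pentafluorophenyl member's, is itself a reaction energy: that of a formal exchange, the 4-acetylphenyl member's reaction run forwards and the pentafluorophenyl member's run backwards.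

Putting B3LYP-D3(BJ)/def2-TZVP in place of B3LYP-D3(BJ)/def2-SVP shifts the pentafluorophenyl member's reaction energy by -6.5 kcal/mol and the 4-acetylphenyl member's by -6.6 kcal/mol; the difference was +4.2 kcal/mol and becomes +4.1 kcal/mol: a change of 0.1 kcal/mol.

In this class, where 345 pairs of 238 reactions are counted, a pair's difference changes by a median of 0.3 kcal/mol, against 6.5 kcal/mol for a reaction energy alone, both as sizes; in eight pairs out of ten the change is 0.7 kcal/mol or less; ranking is possible at B3LYP-D3(BJ)/def2-SVP for 200 pairs: at B3LYP-D3(BJ)/def2-TZVP the ranking comes out the same in 190, opposite in none, too close to call in 10; this pair is part of that count.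

If a further pair from the class is to be judged, estimate the difference at B3LYP-D3(BJ)/def2-TZVP by the one at B3LYP-D3(BJ)/def2-SVP; eight times out of ten the two lie within 0.7 kcal/mol; of the 200 ranked pairs the ranking survives in 190; single reaction energies are shifted at least twice as much, 6.5 kcal/mol against 0.3 kcal/mol in the median; agreement between the two settings is counted; the accuracy of either level is a separate matter.

Held against that rule, this pair's difference changes by 0.1 kcal/mol, within the rule's 0.7 kcal/mol; the pentafluorophenyl member stays the lower member, at B3LYP-D3(BJ)/def2-SVP and at B3LYP-D3(BJ)/def2-TZVP.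

How often such an estimate holds was counted on some computed cases of the class; for further cases it may hold less often.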